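What could the forecaster see? Only the drawn structures, the list of bonds that change, and the kind of calculation asked for. It saw no energy, no length and no bond order. The reactant is `O=[C:8](O)[CH2:1][CH:6]1N[O:7]1`, a carboxylic acid whose methylene carbon C1 hangs on a three-membered ring of C6, nitrogen and O7. The product is `O=[C:8](O)[O:7]N[CH:6]=[CH2:1]`, one molecule again.

What has to change between the two drawings? C8-C1 breaks, C6-O7 breaks and C8-O7 forms, so the carboxyl carbon sits on oxygen in the product. C6-C1 rises to a double bond. The reacting atoms C8, C1, C6 and O7 make a ring of four atoms at the transition state.

How high did the forecaster put the barrier? The forecaster reasoned that a shift through four centres would be costly, because overlap should be poor and the carbon-carbon bond to be cut was thought to be strong. The forecaster argued that opening the small ring should be cheap and should give energy back. It reasoned that the new double bond next to nitrogen and the carbonyl on C8 would help as well. A high barrier was expected all the same.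

What did it expect of the geometry? The forecaster thought that the ring opening would run ahead, so C6-O7 should be well stretched. It expected C8-O7 to be of the same length, not close to a normal single bond. The forecaster judged that making and breaking would be about equally advanced and that the energy released would be balanced by the hard carbon-carbon cleavage, so it expected a central transition state.

What does the saddle point look like? The calculation gives C8-C1 at 1.84 Å and C6-O7 at 1.91 Å and C8-O7 at 1.74 Å at the transition state. On the two bonds to oxygen: C8-O7 at the transition state, 1.74 Å, is shorter than C6-O7, 1.91 Å.

How far has each bond changed there? For what follows, the charges are IAO charges and the bond orders are of Wiberg's kind, in the IAO basis, at B3LYP-D3(BJ)/def2-SVP on the data set's geometries. The calculation gives C8-C1 with a bond order of 0.53 at the transition state, C6-O7 with a bond order of 0.30 and C8-O7 with a bond order of 0.52. The bond that turns double in the drawing appears as C6-C1 with a bond order of 1.31. In shares of the change, C8-C1 has made 45% of its change in bond order, C6-O7 has made 69% of its change in bond order, and C8-O7 has made 49% of its change in bond order. On the ring bond and the carbon-carbon bond: at the transition state, C6-O7 is further along than C8-C1. On the two bonds to O7: at the transition state, C8-O7 is less advanced than C6-O7. Over all of them, the three forming and breaking bonds have made 54% of their change in bond order on average at the transition state.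

How is the charge spread over the four atoms? The calculation puts 0.58 e on C8 and -0.35 e on O7. The two carbons of the new double bond carry 0.16 e on C6 and -0.36 e on C1.

How are the energies counted? Throughout, barriers are counted from the reactant as the data set optimised it on its own; unless something else is named they are given in electronic energy, in the gas phase, at B3LYP-D3/TZVP. The RGD1 data set gives the energies, at B3LYP-D3/TZVP; ours, on the set's geometries, are the bond orders and charges, at B3LYP-D3(BJ)/def2-SVP; the set assigned the saddle point to this reaction with a trained classifier, and it reports no path followed from it at a DFT level. The data set lists this step in the opposite direction: the side told here as the reactant is the one that it lists as the product, and the barrier told here is counted from the data set's own energies of the saddle point and of that side.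

How high is the climb? The calculation gives a barrier of 61.3 kcal/mol in electronic energy at B3LYP-D3/TZVP in the gas phase (above the reactant as the data set optimised it on its own). Between the two sides it gives a reaction energy of -8.7 kcal/mol in electronic energy at B3LYP-D3/TZVP in the gas phase (between the molecules of the two sides, each as the data set optimised it on its own). The way back meets a 70.0 kcal/mol reverse barrier in electronic energy at B3LYP-D3/TZVP in the gas phase (above the product as the data set optimised it on its own).

What became of each item? On the barrier: the blind forecast of 42.0 kcal/mol for the barrier in electronic energy at B3LYP-D3/TZVP in the gas phase (above the reactant as the data set optimised it on its own) was 19.3 kcal/mol too low. On the ring bond: the blind forecast of 2.05 Å for C6-O7 at the transition state was 0.14 Å too long, which counts as a hit. On the new bond to oxygen: the forecast of 2.05 Å for C8-O7 was 0.31 Å too long. On the look of the saddle point: the blind forecast that the transition state would be central holds: the saddle point is central.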